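The question is how high the barrier of the step `C[C:6]1(C)[CH:4]=[CH:1][C:2]([N+](=O)[O-])=[CH:5][S:7]1>>C[C:6](C)=[CH:4]/[CH:1]=[C:2](/[N+](=O)[O-])[CH:5]=[S:7]` stands, and what its transition state looks like. The forecaster could see the structures, the bond that breaks, the level and the medium, but it could see no number of the calculation.

The step drawn here, read from left to right, is a six-electron ring opening of a 2H-thiopyran, in which the bond from sulfur to the saturated ring carbon breaks, to an open-chain thiocarbonyl compound with a cis middle double bond.

The drawing comes next. The reactant `C[C:6]1(C)[CH:4]=[CH:1][C:2]([N+](=O)[O-])=[CH:5][S:7]1` is a six-membered ring of one sulfur and five carbons. Going round the ring, S7 is joined to C6, C6 to C4, C4 to C1, C1 to C2, C2 to C5, and C5 to S7. C6 is the saturated ring carbon and bears two methyl groups. C2 bears the nitro group. The ring double bonds as drawn are C4-C1 and C2-C5. S7-C6 is the one bond that breaks on the way to the open chain `C[C:6](C)=[CH:4]/[CH:1]=[C:2](\[CH:5]=[S:7])[N+](=O)[O-]`. In that product S7-C5 rises to a double bond. C6-C4 and C1-C2 each rise to a double bond as well, while C4-C1 and C2-C5 drop to single bonds.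

The forecaster reasoned that the electrons would reorganise through a cyclic array in one concerted event. It pictured a transition state in which S7-C6 would be long but still clearly interacting. The forecaster expected the product to be the weak point of the whole process. It judged that a carbon-sulfur double bond would be a poor substitute for a carbon-sulfur single bond plus a carbon-carbon double bond, a mistaken tally, since the net trade is two carbon-sulfur single bonds for one carbon-sulfur double bond. It therefore expected an uphill opening. The forecaster thought the two methyl groups would stabilise the new double bond at C6. It expected the nitro group to lower the energy of the delocalised transition state only slightly. The forecaster reasoned, mistakenly, that concerted pericyclic transition states should sit near the midpoint of the path, when in fact they can also be early or late. It expected a central transition state here, with the stretch of S7-C6 sized to match. From the uphill opening it guessed a figure for the barrier.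

Now the calculation, beginning with the bond that breaks. The optimised structures have S7-C6 at 1.87 Å at the reactant end of the path and S7-C6 at 2.78 Å at the transition state. The forecast of 2.35 Å for S7-C6 turned out 0.43 Å too short. The saddle point has a single imaginary frequency of 171i cm-1.

Bond orders are Wiberg bond orders in the IAO basis and charges are IAO charges, at B3LYP-D3(BJ)/def2-SVP. For the bond that breaks, the transition state shows a bond order of 0.21 for S7-C6 at the transition state. The ring around it shows a bond order of 1.64 for S7-C5, a bond order of 1.49 for C6-C4 and a bond order of 1.40 for C1-C2. Next to these stand a bond order of 1.36 for C4-C1 and a bond order of 1.28 for C2-C5. How far has the breaking bond come? S7-C6 stands at 82% of its change in bond order. As for the position of the saddle point on the path, the blind forecast that the transition state would be central does not hold: this is a late transition state.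

The charges at the two ends of the breaking bond come next. Sulfur carries a charge of 0.23 e on S7 at the reactant end of the path and then a charge of -0.04 e on S7 at the transition state. The other end of the bond carries a charge of -0.01 e on C6 at the reactant end of the path and then a charge of 0.15 e on C6 at the transition state.

The energy question comes only now, with the geometry in hand. The setting, unless another is named: free energy (low modes after Grimme, 1 M), ωB97M-V/def2-TZVP//B3LYP-D3(BJ)/def2-SVP, the gas phase, with a barrier measured from the minimum at the reactant end of the path. The calculation assigns the opening a reaction energy of 23.5 kcal/mol between the minima at the two ends of the path, in free energy (low modes after Grimme, 1 M) at ωB97M-V/def2-TZVP//B3LYP-D3(BJ)/def2-SVP in the gas phase. The climb to the transition state comes out as a 28.2 kcal/mol barrier above the minimum at the reactant end of the path, in free energy (low modes after Grimme, 1 M) at ωB97M-V/def2-TZVP//B3LYP-D3(BJ)/def2-SVP in the gas phase. The blind forecast of 27.0 kcal/mol for the barrier in free energy (low modes after Grimme, 1 M) above the minimum at the reactant end of the path at ωB97M-V/def2-TZVP//B3LYP-D3(BJ)/def2-SVP in the gas phase turned out 1.2 kcal/mol too low, which counts as a hit.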